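How high is the barrier of this step, and how far does the number differ from one level of theory to another?

Let us start with the drawing, well ahead of any energy. Here is the reaction as drawn: `C/[N:6]=[N+:8](\C)[N-:3]C(=O)C(F)(F)F.CS[C:2]#[CH:7]>>CS[C:2]1=[CH:7][N:6](C)[N:8](C)[N:3]1C(=O)C(F)(F)F`. The first molecule holds a chain of three nitrogens, with N8 in the middle. N6 carries a methyl group and is double-bonded to N8, which carries a second methyl group and the positive charge. N3 carries the negative charge and the trifluoroacetyl group. In the alkyne, C7 bears a hydrogen, and C2 bears a sulfur that carries a methyl group.

Now compare the two sides of the drawing. Two new bonds form, N6-C7 and N3-C2. N6-N8 drops to a single bond. C7-C2, a triple bond on the left, is a double bond on the right. The product is a five-membered ring, and it runs through C2, C7, N6, N8 and N3.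

The step drawn here, read from left to right, is a 1,3-dipolar cycloaddition of an azimine to an alkyne.

A barrier needs a saddle point, and the search for one happens at one level. Here the saddle point and the minima on both sides were optimised at B3LYP-D3(BJ)/def2-SVP in gas phase. Every other level in this comparison is a single point on those structures: the atoms stay where they are, and only the energy is worked out anew. Two questions are open. How high is the barrier at the level of the optimisation? And what does each of the other levels do to that number?

One convention comes ahead of the energies: what follows is electronic energy at B3LYP-D3(BJ)/def2-SVP in the gas phase wherever nothing else is named, with each barrier counted from the separated molecules.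

Take the shifts one at a time, beginning with the two levels that keep the name of the same functional. Going from B3LYP-D3(BJ)/def2-SVP to B3LYP/6-31G(d)//B3LYP-D3(BJ)/def2-SVP, in electronic energy in the gas phase, raises the barrier, counted from the separated molecules, by 7.4 kcal/mol (this shift includes the effect of dropping the dispersion correction). The next level differs from the geometry's own in its basis set alone: going from B3LYP-D3(BJ)/def2-SVP to B3LYP-D3(BJ)/6-31G(d)//B3LYP-D3(BJ)/def2-SVP, in electronic energy in the gas phase, lowers the barrier, counted from the separated molecules, by 1.1 kcal/mol. With the basis set of those two and another functional, going from B3LYP-D3(BJ)/def2-SVP to M06-2X/6-31G(d)//B3LYP-D3(BJ)/def2-SVP, in electronic energy in the gas phase, raises the barrier, counted from the separated molecules, by 2.9 kcal/mol. Last, with another functional and another basis set, going from B3LYP-D3(BJ)/def2-SVP to PBE0-D3(BJ)/def2-TZVP//B3LYP-D3(BJ)/def2-SVP, in electronic energy in the gas phase, raises the barrier, counted from the separated molecules, by 4.1 kcal/mol.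

Those are differences. What are the barriers themselves, level by level? Keeping the structures of the saddle point and of the minima on both sides as B3LYP-D3(BJ)/def2-SVP gave them, the barrier in electronic energy above the separated molecules in the gas phase is 5.6 kcal/mol at B3LYP-D3(BJ)/def2-SVP, 13.0 kcal/mol at B3LYP/6-31G(d), 4.5 kcal/mol at B3LYP-D3(BJ)/6-31G(d), 8.4 kcal/mol at M06-2X/6-31G(d) and 9.7 kcal/mol at PBE0-D3(BJ)/def2-TZVP.

The same structures carry a second number at each level. What energy separates the two sides of the reaction? The calculation gives a reaction energy of -64.6 kcal/mol in electronic energy between the separate, relaxed molecules of the two sides at B3LYP-D3(BJ)/def2-SVP in the gas phase. In the order used above, next comes a reaction energy of -54.5 kcal/mol in electronic energy between the separate, relaxed molecules of the two sides at B3LYP/6-31G(d)//B3LYP-D3(BJ)/def2-SVP in the gas phase, and then a reaction energy of -64.1 kcal/mol in electronic energy between the separate, relaxed molecules of the two sides at B3LYP-D3(BJ)/6-31G(d)//B3LYP-D3(BJ)/def2-SVP in the gas phase. The remaining two are a reaction energy of -67.9 kcal/mol in electronic energy between the separate, relaxed molecules of the two sides at M06-2X/6-31G(d)//B3LYP-D3(BJ)/def2-SVP in the gas phase and a reaction energy of -61.7 kcal/mol in electronic energy between the separate, relaxed molecules of the two sides at PBE0-D3(BJ)/def2-TZVP//B3LYP-D3(BJ)/def2-SVP in the gas phase.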